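The bonds to be made in `CCC=[C:6]=[O:3].CC[C:7](C)=[C:9]=O>>CC/C=[C:6]1\[O:3][C:9](=O)[C@@:7]1(C)CC` are C7-C6 and C9-O3. As drawn, from left to right, this step is a [2+2] cycloaddition of two ketenes to a 4-alkylidene beta-lactone (the diketene type). On the left stand two ketenes. The molecule `CCC=[C:6]=[O:3]` is ethylketene: C6 is its central ketene carbon, double-bonded to O3 on one side and, on the other, to a carbon bearing one hydrogen and an ethyl group. The molecule `CC[C:7](C)=[C:9]=O` is ethyl methyl ketene: C7 bears a methyl and an ethyl group and is double-bonded to C9, the central ketene carbon, which carries a terminal oxygen by a double bond. On the right stands one molecule, `CC/C=[C:6]1\[O:3][C:9](=O)[C@@:7]1(C)CC`, which holds a four-membered ring. That ring runs from C6 to O3, on to C9 and C7, and back to C6. The new bond C7-C6 links the substituted ketene end of ethyl methyl ketene to the central carbon of ethylketene. The new bond C9-O3 links the central carbon of ethyl methyl ketene to the oxygen of ethylketene. The drawing shows no bond that breaks outright: C7-C9 drops to a single bond, and C6-O3 drops to a single bond. In the product, C6 carries the exocyclic double bond, with its geometry specified, and C7 is a stereocentre as drawn. The two levels differ in how the energy is computed, not in the structures: the geometries are those of B3LYP-D3(BJ)/def2-SVP; by reaction energy is meant the difference between the separate, relaxed molecules of the two sides; the comparison is of electronic energies in the gas phase. This step's reaction energy reads -32.7 kcal/mol at M06-2X/def2-TZVP and -35.3 kcal/mol at ωB97M-V/def2-TZVP; that is a shift of -2.6 kcal/mol. For this class (134 counted steps), the median shift is -1.9 kcal/mol and eight of ten fall between -2.5 kcal/mol and -1.3 kcal/mol; this step, one of those counted, lies under that span. Given a further step of the class, take 1.9 kcal/mol off the value at M06-2X/def2-TZVP, and the result estimates that step's reaction energy at ωB97M-V/def2-TZVP, usually to within 0.6 kcal/mol, that span's farthest reach from its median; what the margin covers is the shift's spread among the counted steps, not the error of either level. This step by the rule: -32.7 kcal/mol less 1.9 kcal/mol comes to -34.6 kcal/mol, where ωB97M-V/def2-TZVP gives -35.3 kcal/mol, a gap of 0.7 kcal/mol, outside the margin.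

How often such an estimate holds was counted on some computed cases of the class; for further cases it may hold less often.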